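`OCCSC1=C(SCCO)C(=O)N([c:9]2[cH:8][cH:7]c(Cl)cc2C)C1=O.[CH3:2]`

What barrier and what length of the forming bond C8-C2 at the transition state belong to the step `OCCSC1=C(SCCO)C(=O)N([c:9]2[cH:8][cH:7]c(Cl)cc2C)C1=O.[CH3:2]>>C(CO)SC1=C(C(N(C1=O)[C:9]1C(C)=CC(=[CH:7][C@@H:8]1[CH3:2])Cl)=O)SCCO`?

The forecaster thought that the methyl radical would attack the unsubstituted ring carbon C8 and break up the aromatic ring system. It reasoned that the loss of aromatic stabilisation would offset the gain of a new carbon-carbon sigma bond. The forecaster concluded that the step should be only modestly exothermic and that the transition state should be early with a long forming bond. It expected the unpaired electron to spread over C9, C7 and the ring carbon para to C8. The forecaster reasoned that the imide nitrogen on C9 should give slight extra stabilisation. It thought that donation from this nitrogen would be weak because the ortho methyl group should twist the imide ring out of the arene plane and because two carbonyl groups would tie up its lone pair. The forecaster expected the inductive pull of the imide to suit the mildly nucleophilic methyl radical a little. It assumed that the chlorine would matter little because it should sit on a nodal position of the spin. The forecaster judged that the neighbouring imide might offset part of the electronic benefit at C8. It thought that dispersion attraction between the radical and the large substrate might lower the barrier. The forecaster expected a barrier close to that for methyl radical addition to plain benzene or slightly lower.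

In kind, the step is an attack of a small carbon radical at a ring carbon of a six-membered aromatic ring.

The origin of coordinates and energies is the neural network potential OrbMol v2.

For the energies here, barriers count from the separated molecules, in gas-phase electronic energy.

The substrate and the methyl radical face an 8.0 kcal/mol barrier. The blind forecast of 7.0 kcal/mol for the barrier proved 1.0 kcal/mol too low. The path began from one starting conformer.

The overall step carries a -17.5 kcal/mol reaction energy between the isolated, relaxed molecules of both sides.

As drawn, C8-C2 forms between the methyl carbon and C8, while C7-C8 and C8-C9 drop to single bonds. The ring of the reactant has C7-C8 of length 1.38 Å at the start of the path and C8-C9 measuring 1.39 Å at the reactant end. The transition state has a C7-C8 distance of 1.41 Å at the saddle point and C8-C9 measuring 1.41 Å at the saddle point. The product has C7-C8 at 1.50 Å at the path's product end and C8-C9 measuring 1.50 Å at the path's end, and its new bond shows C8-C2 of length 1.54 Å at the path's end.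

The forming bond itself comes to C8-C2 measuring 2.18 Å at the saddle. The forecast of 2.30 Å for C8-C2 proved 0.12 Å too long. The potential approximates ωB97M-V with def2-TZVPD. To match DFT on like steps, the energy of the separated reactants was raised by four tenths of a kcal/mol.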